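Two bonds have to form and one has to break in `[CH2:4]=[O+:2][O-:5].N#CC1(C#N)CCC([OH:9])CC1>>N#CC1(C#N)CCC([O:9][CH2:4][O:2][OH:5])CC1`: C4-O9 and O5-H9 form, and O9-H9 breaks. As drawn, from left to right, this step is an addition of the O-H bond of a single water or alcohol molecule across a carbonyl oxide, computed in the gas phase. Partner A is `[CH2:4]=[O+:2][O-:5]`, which bears O2, C4 and O5, and partner B is `N#CC1(C#N)CCC([OH:9])CC1`, which bears H9 and O9.

Now the drawing itself. C4 is a methylene end, double-bonded to O2. O2 carries a formal positive charge, and O5, bonded to O2, carries a formal negative one. In the product C4-O2 drops to a single bond. On the other side, O9 is a hydroxyl oxygen on a six-membered carbon ring, and the ring carbon straight across from it bears two cyano groups. Neither cyano group touches a reacting atom. H9 has to move from O9 to O5, and O9 has to end up on C4.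

Three things are open. Which partner gives electrons to the other? How far has each bond come at the top of the path? And what does the step cost?

Start with the orbitals: the gap from the HOMO of partner A to the LUMO of partner B at B3LYP-D3(BJ)/def2-SVP, 6.3 eV, is larger than the gap from the HOMO of partner B to the LUMO of partner A at B3LYP-D3(BJ)/def2-SVP, 5.3 eV. Which way does charge actually move? By bond order is meant the Wiberg bond order in the IAO basis, by charge the IAO charge, at B3LYP-D3(BJ)/def2-SVP. Partner B has given up 0.07 e of charge at the transition state, and partner A has taken up 0.07 e of charge at the transition state.

Next, the geometry of the saddle point, which has a single imaginary frequency of 319i cm-1. The optimised structure has C4-O9 at 2.04 Å and O5-H9 at 1.52 Å and O9-H9 at 1.05 Å at the transition state. For scale, the breaking bond starts from O9-H9 at 0.99 Å at the reactant end of the path, and the new bonds end at C4-O9 at 1.40 Å at the product end of the path and O5-H9 at 0.97 Å.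

How far has each bond come? C4-O9 has covered 30% of the way to its product bond order at the transition state; O5-H9 has covered 18% of the way to its product bond order; O9-H9 has covered 17% of the way to its product bond order. What about the two bonds that H9 shares out between the oxygens? At the transition state, O5-H9 and O9-H9 are about equally far along, and along the path O5-H9 and O9-H9 change together. The three forming and breaking bonds have made 22% of their change in bond order on average at the transition state, and the transition state is early. The path runs in one stage.

That leaves the cost. Energies are given in enthalpy at ωB97M-V/def2-TZVP//B3LYP-D3(BJ)/def2-SVP in the gas phase and a barrier is counted from the complex of the two partners, unless something else is named. What does bending each partner into shape take? The electronic distortion energy of partner B at B3LYP-D3(BJ)/def2-SVP in the gas phase, 5.4 kcal/mol, is smaller than that of partner A, 11.7 kcal/mol. Against that bending stands an electronic interaction energy of -26.3 kcal/mol between the two distorted partners at the transition state at B3LYP-D3(BJ)/def2-SVP in the gas phase.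

How high is the step, then? The calculation puts it at a barrier that comes to 2.7 kcal/mol above the complex of the two partners, in enthalpy at ωB97M-V/def2-TZVP//B3LYP-D3(BJ)/def2-SVP in the gas phase. And where does it end? The path finishes with a -41.0 kcal/mol reaction energy between the minima at the two ends of the path, in enthalpy at ωB97M-V/def2-TZVP//B3LYP-D3(BJ)/def2-SVP in the gas phase.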